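First what the drawing of `N[C:2](O)=[O:4].C=[C:9]=[CH:5]C>>C=[C:9]1[C:2](N)(O)[O:4][CH:5]1C` shows: on one side carbamic acid, whose carbonyl carbon C2 bears an amino group and a hydroxyl group beside its double bond to O4; on the other buta-1,2-diene, an allene, whose middle carbon C9 has double bonds to a terminal methylene and to C5, and C5 bears a methyl group and one hydrogen. In this step a carbon-carbon bond forms, a carbon-oxygen bond forms, a carbon-carbon double bond becomes a single bond and a carbon-oxygen double bond becomes a single bond; the steps of its class, steps that start from two molecules, taken from a public data set and computed anew, all share this pattern of bonds between the same elements. Of a structure only the changing bonds, and which of them have an atom in common, decide on membership; 10 non-hydrogen atoms is the largest member's size. Now by label. Each molecule brings two neighbouring atoms: C2 and O4 from the acid, C5 and C9 from the allene. The new bond C9-C2 joins the allene's middle carbon to the carbonyl carbon. The new bond C5-O4 joins the methyl-bearing allene carbon to the carbonyl oxygen. C5-C9 drops to a single bond, and C2-O4 drops to a single bond. At the saddle point the reacting atoms form a ring of four atoms. The product has a new four-membered ring: C2 now bears the amino group, the hydroxyl group, O4 and C9; O4 is a ring oxygen between C2 and C5; C5 bears O4, C9, the methyl group and its hydrogen; C9 bears C2, C5 and an exocyclic methylene. Barriers from the separated molecules, in electronic energy, in the gas phase, on geometries optimised at B3LYP-D3(BJ)/def2-SVP. 65.5 kcal/mol at M06-2X/def2-TZVP, 62.6 kcal/mol at ωB97M-V/def2-TZVP: this step's barrier moves by -2.9 kcal/mol between the two. The 193 steps of its class computed alike show -1.5 kcal/mol in the median for that change, eight of ten between -2.3 kcal/mol and -0.9 kcal/mol: this step lies under the lower end of that span. What carries over to a next step computed alike is the barrier at M06-2X/def2-TZVP plus the class's median, with an allowance of 0.8 kcal/mol, as an estimate of the barrier at ωB97M-V/def2-TZVP: of the steps counted, eight of ten or more bear that out. Left as it stands, this step's 65.5 kcal/mol at M06-2X/def2-TZVP lies 2.9 kcal/mol from its barrier at ωB97M-V/def2-TZVP; the sum with the median, 64.0 kcal/mol, is 1.4 kcal/mol off, outside the allowance. This step belongs to the 193 steps counted.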